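In the reactant `COC(OC)[C:3](=[O:4])[CH2:6][Si:7](C)(C)C`, a ketone, the carbonyl carbon C3 carries the double-bonded oxygen O4, the methylene carbon C6 and a dimethoxymethyl group, and C6 carries the silicon Si7 of a trimethylsilyl group. With labels on the reacting atoms, the step is drawn as `COC(OC)[C:3](=[O:4])[CH2:6][Si:7](C)(C)C>>COC(OC)[C:3]([O:4][Si:7](C)(C)C)=[CH2:6]`. As drawn, from left to right, this step is a 1,3-shift of a silyl group from carbon to oxygen.

The silicon Si7 bears three methyl groups, and these are drawn on it on both sides of the arrow. In the reactant, C6 has two hydrogens, C3 and Si7 as its neighbours. The silicon stands two bonds from C3 and three bonds from O4, along the open chain Si7, C6, C3, O4, and the molecule as drawn contains no ring. The carbon next to C3 bears two methoxy groups and one hydrogen, and none of its bonds changes in this step.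

Four bonds change, all among the four atoms of that chain. Si7-O4 forms and Si7-C6 breaks, and the silicon thereby exchanges its carbon partner for an oxygen partner, with four bonds to silicon on each side of the arrow. C6-C3 rises to a double bond. C3-O4 drops to a single bond.

The product `[CH2:6]=[C:3]([O:4][Si:7](C)(C)C)C(OC)OC` is a silyl enol ether, an isomer of the reactant. New in it are the terminal methylene C6 double-bonded to C3 and the oxygen O4 bearing the trimethylsilyl group, while C3 retains the dimethoxymethyl group.

Gas phase, electronic energies, barriers from the reactant at its lowest located minimum; the geometries come from B3LYP-D3(BJ)/def2-SVP. The barrier of this step: 34.5 kcal/mol at M06-2X/def2-TZVP; 33.9 kcal/mol at ωB97M-V/def2-TZVP; the move, -0.6 kcal/mol. Of its class 83 steps are computed alike: for them that move has a median of -0.6 kcal/mol, and eight of ten lie between -0.9 kcal/mol and -0.4 kcal/mol: this step lies inside that span. The barrier at M06-2X/def2-TZVP with the class's median added came within 0.3 kcal/mol of the barrier at ωB97M-V/def2-TZVP in eight of ten or more of these steps: allow for as much on a next step of the class. On this step itself 34.5 kcal/mol with the median added gives 33.9 kcal/mol, 0.0 kcal/mol from the 33.9 kcal/mol at ωB97M-V/def2-TZVP: within that allowance; with nothing added the two barriers lie 0.6 kcal/mol apart; this step is itself among the 83 steps counted.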